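Start with what is drawn. In `C[NH:3][NH:4][CH:2](C)[N:6](C)C` the carbon C2 carries a methyl group, one hydrogen and two nitrogens: N4 of the hydrazine unit and N6 of the dimethylamino group. N4 is bonded on to N3, and N3 holds a methyl group and the hydrogen H3. So the leaving nitrogen and the hydrogen it needs are in the same molecule, with C2, N4 and N3 between them.

The products are `C/[N:3]=[NH+:4]/[CH-:2]C` and `C[NH:6]C`. To get there, C2-N6 breaks and N3-H3 breaks, while N6-H3 forms, and dimethylamine leaves as a neutral molecule. What stays behind is drawn with a negative formal charge on C2, a positive one on N4 and a double bond between N4 and N3. All of this happens in one step, through one saddle point.

The saddle point and the minima on both sides of it were optimised at B3LYP-D3(BJ)/def2-SVP in the gas phase; the other levels are single points on those structures. For a chemist who wants to use such a result, the questions are plain. How high is the barrier for this elimination? What does it cost to reach the charge-separated fragment and the amine? And how far does each answer depend on the level named beside it?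

A word on bookkeeping before any energy: barriers are counted from the minimum at the reactant end of the path; unless something else is named they are given in electronic energy, in the gas phase, at B3LYP-D3(BJ)/def2-SVP.

At the geometry's own level, the step has a barrier in electronic energy above the minimum at the reactant end of the path at B3LYP-D3(BJ)/def2-SVP in the gas phase that comes to 45.8 kcal/mol. Across the step, the same calculation gives a reaction energy of 20.4 kcal/mol in electronic energy between the minima at the two ends of the path at B3LYP-D3(BJ)/def2-SVP in the gas phase.

Next, the dispersion term is left out. That gives a barrier in electronic energy above the minimum at the reactant end of the path at B3LYP/def2-SVP//B3LYP-D3(BJ)/def2-SVP in the gas phase that comes to 46.3 kcal/mol. On what the term does here, at B3LYP-D3(BJ)/def2-SVP, in electronic energy, the D3(BJ) dispersion term moves the barrier, counted from the minimum at the reactant end of the path, by 0.5 kcal/mol, which counts as about the same. For the products, the result is a reaction energy of 17.8 kcal/mol in electronic energy between the minima at the two ends of the path at B3LYP/def2-SVP//B3LYP-D3(BJ)/def2-SVP in the gas phase.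

The remaining level changes the functional and the basis set at once. Here the elimination shows a barrier in electronic energy above the minimum at the reactant end of the path at ωB97M-V/def2-TZVP//B3LYP-D3(BJ)/def2-SVP in the gas phase that comes to 52.1 kcal/mol. Set against the geometry's own level, in electronic energy in the gas phase, the change from B3LYP-D3(BJ)/def2-SVP to ωB97M-V/def2-TZVP//B3LYP-D3(BJ)/def2-SVP raises the barrier, counted from the minimum at the reactant end of the path, by 6.3 kcal/mol. The product side comes with a reaction energy of 27.6 kcal/mol in electronic energy between the minima at the two ends of the path at ωB97M-V/def2-TZVP//B3LYP-D3(BJ)/def2-SVP in the gas phase.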